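Which bonds have to be made and broken in `Cc1ccc(/[N:6]=[CH:8]/[CH:7]=[N+:3]=[N-:5])cc1>>Cc1ccc(-[n:6]2[cH:8][cH:7][n:3][n:5]2)cc1`? As drawn, from left to right, this step is a ring closure of an alpha-diazoimine to a 1,2,3-triazole.

Look at the left-hand molecule with me. You have an open chain of five heavy atoms, N6, C8, C7, N3 and N5, and a para-tolyl ring hangs on its N6 end. N6 is the imine nitrogen, doubly bonded to C8. C8 carries one hydrogen and is singly bonded to C7, which also carries one hydrogen. C7 is the diazo carbon: it is doubly bonded to N3, and N3 is doubly bonded to the terminal N5. Where are the formal charges? N3 carries a plus and N5 a minus, and the molecule as a whole is neutral. What sits on the far side of the para-tolyl ring? A methyl group, para to N6, and none of the changing bonds touches it.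

Now the changes. N6-N5 forms between the two ends of the chain. That is the one bond made outright, and no bond breaks. What about the rest of the chain? N6-C8 drops to a single bond, C8-C7 rises to a double bond, and C7-N3 drops to a single bond. N3 stays joined to N5.

What do you get on the right? A five-membered ring of N6, C8, C7, N3 and N5, closed by the new bond. The formal charges are gone, N6 now bears the para-tolyl ring between C8 and N5, and C8 and C7 each keep their hydrogen.

Barriers from the minimum at the reactant end of the path, in electronic energy, in the gas phase, on geometries optimised at B3LYP-D3(BJ)/def2-SVP. 11.8 kcal/mol at M06-2X/def2-TZVP, 9.5 kcal/mol at ωB97M-V/def2-TZVP: this step's barrier moves by -2.3 kcal/mol between the two. Among the 31 steps of its class computed alike the median move is -2.2 kcal/mol; between -2.3 kcal/mol and -2.2 kcal/mol lie eight of ten: this step lies at the lower edge of that span. Add the class's median to a barrier at M06-2X/def2-TZVP: in eight of ten or more of these steps the sum lay within 0.1 kcal/mol of the barrier at ωB97M-V/def2-TZVP; on a next step of the class allow for as much. For this step the sum is 9.6 kcal/mol and the barrier at ωB97M-V/def2-TZVP 9.5 kcal/mol: 0.1 kcal/mol apart, within the allowance; without the median added the miss is 2.3 kcal/mol; this step is one of the 31 steps counted.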